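I start with what is drawn. The first member is `C=COCC(=C)C(F)(F)F`, and its labelled reaction is `FC(F)(F)[C:8]([CH2:1][O:5][CH:3]=[CH2:6])=[CH2:4]>>FC(F)(F)[C:8](=[CH2:1])[CH2:4][CH2:6][CH:3]=[O:5]`. The second is `[CH2:6]=[CH:3][O:5][CH2:1][C:8](=[CH2:4])C(C)(C)C`. Both are one chain: a vinyl group, C6 and C3, then O5, then the methylene C1, then C8, then the terminal methylene C4. C6-C4 forms. O5-C1 breaks. The reacting atoms make a ring of six at the transition state, a chair in both members.

What is changed? Only the group on C8: trifluoromethyl in one, tert-butyl in the other. C8 itself is in the ring. It sits next to C1 and next to C4, the two atoms that give up and take on a bond.

Now the view from the structures alone. The forecaster reasoned that the breaking carbon-oxygen bond would leave the three carbons C1, C8, C4 with some positive character. It reasoned that a group on the middle carbon would feel that charge directly. The tert-butyl group was expected to release electron density and steady the fragment. The trifluoromethyl group was expected to pull density away, and the forecaster thought that it would also make the bond at C1 costlier to break. The forecaster expected the tert-butyl member to have the lower barrier.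

I need a convention before any energy: unless something else is named, an energy here is an electronic energy at ωB97M-V/def2-TZVP on geometries from B3LYP-D3(BJ)/def2-SVP in the gas phase, and a barrier is counted from the reactant at its lowest located minimum. As for which member: the blind forecast that the tert-butyl member would have the lower barrier does not hold: the barrier in electronic energy above the reactant at its lowest located minimum at ωB97M-V/def2-TZVP//B3LYP-D3(BJ)/def2-SVP in the gas phase for the tert-butyl member, 33.2 kcal/mol, is higher than that for the trifluoromethyl member, 31.6 kcal/mol. From one member to the other, the calculation finds that the barrier in electronic energy above the reactant at its lowest located minimum at ωB97M-V/def2-TZVP//B3LYP-D3(BJ)/def2-SVP in the gas phase of the trifluoromethyl member lies 1.6 kcal/mol below that of the tert-butyl member. On the size of the gap, the blind forecast of 3.0 kcal/mol for the gap by which the tert-butyl member would lie below the other, both barriers taken in electronic energy above the reactant at its lowest located minimum at ωB97M-V/def2-TZVP//B3LYP-D3(BJ)/def2-SVP in the gas phase, came out 4.6 kcal/mol too large.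

I go on to the two saddle points. I commit to one bond at a time. The group stands on C8, and C1 is its neighbour. I take O5-C1 next. In the optimised structures, O5-C1 at the transition state of the trifluoromethyl member, 1.84 Å, is shorter than that bond at the transition state of the tert-butyl member, 1.94 Å. For how far a bond has come I need a definition: the bond orders are of Wiberg's kind, in the IAO basis, at B3LYP-D3(BJ)/def2-SVP. By that count, the share of its change in bond order that O5-C1 has made at the transition state of the tert-butyl member, 54%, is larger than that at the transition state of the trifluoromethyl member, 48%.

Then the other neighbour of C8, which is C4. For the new bond, the share of its change in bond order that C6-C4 has made at the transition state of the tert-butyl member, 32%, and that at the transition state of the trifluoromethyl member, 36%, are about the same. Within one member I can also set the two bonds side by side: O5-C1 is further along than C6-C4 at the transition state of the tert-butyl member. On the position along the path, the transition state is central in both members. Where the step ends is my next check, and the reaction energy in electronic energy between the separate, relaxed molecules of the two sides at ωB97M-V/def2-TZVP//B3LYP-D3(BJ)/def2-SVP in the gas phase for the tert-butyl member, -17.2 kcal/mol, and that for the trifluoromethyl member, -18.0 kcal/mol, are about the same.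

One quantity is left, the length of the new bond, and C6-C4 at the transition state of the tert-butyl member, 2.35 Å, is longer than that bond at the transition state of the trifluoromethyl member, 2.26 Å. Does that distance go along with the barrier here? In this pair the lower barrier in electronic energy above the reactant at its lowest located minimum at ωB97M-V/def2-TZVP//B3LYP-D3(BJ)/def2-SVP in the gas phase goes with the shorter C6-C4 distance at the transition state.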